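What could the forecaster see, and what not? It had the two structures, the bonds that change, the level, the medium and the question, and it had no number of the calculation. Two molecules meet: partner A is `C[CH:8]=[C:5]=O`, which bears C5 and C8, and partner B is `N#Cc1cccc([CH:3]=[O:2])c1`, which bears O2 and C3. C5 is the central carbon of the ketene and C8 is the end that carries the methyl group. C3 is the aldehyde carbon, O2 is its oxygen, and the ring on C3 has a cyano group in the meta position. C8-C3 and C5-O2 form in this step. C8-C5 drops to a single bond, and C3-O2 drops to a single bond. The product holds a four-membered ring. All of this can be read from the drawings. How long the new contacts are at the saddle point, how far the bonds have come there and how high the barrier stands cannot be read from them.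

The forecaster pictured C5 as an electrophilic centre open to the lone pair of O2. It expected that attack to come readily. The forecaster thought that C3 would become electrophilic enough for C8 only as O2 gave electron density toward C5. The forecaster judged that the cyano group would make C3 more electrophilic and O2 somewhat less basic. The forecaster expected an early transition state, with C5-O2 partly formed and C8-C3 the longer of the two contacts. The forecaster reasoned that an uncatalysed thermal step with no Lewis acid to activate the aldehyde would need a barrier above catalysed values. It expected the entropic penalty of bringing two molecules into one to add to that barrier.

Each of these claims needs its own test, and the test has to start with the structure itself. Is there a genuine saddle point between the two sides? The optimised structure has a single imaginary frequency of 407i cm-1, and the path runs in one stage. Which of the two forming contacts carries the motion in that mode? Here C8-C3 makes up 15% of the stretching of the two forming bonds in the imaginary mode, and C5-O2 makes up 85% of the stretching of the two forming bonds in the imaginary mode.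

Next come the distances, one contact at a time. The carbon-carbon contact stands at a C8-C3 distance of 2.45 Å at the transition state. The forecast of 2.50 Å for C8-C3 is 0.05 Å longer than the calculated value and counts as a hit. For the carbon-oxygen contact, the structure has a C5-O2 distance of 1.71 Å. The forecast of 1.90 Å for C5-O2 is 0.19 Å longer than the calculated value. A distance alone means little without its end point, and the path ends with a C8-C3 distance of 1.56 Å at the product end of the path and a C5-O2 distance of 1.37 Å.

Distances of two different kinds of bond still do not share a scale, and a sceptic will ask for one that does. For that purpose, bond orders are Wiberg bond orders in the IAO basis and charges are IAO charges, at B3LYP-D3(BJ)/def2-SVP. The saddle point carries a C8-C3 bond order of 0.25 at the transition state and a C5-O2 bond order of 0.50. What about the two bonds that are giving way? They stand at a C8-C5 bond order of 1.38 and a C3-O2 bond order of 1.34. How much of the change is done at this point? C8-C3 has covered 26% of the way to its product bond order, and C5-O2 has covered 48% of the way to its product bond order. Over both new bonds, the two forming bonds have made 37% of their change in bond order on average. The blind forecast that the transition state would be early holds: the transition state is early.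

The energies remain, and their terms have to be fixed before any of them means anything: barriers are counted from the separated molecules; unless something else is named they are given in free energy (harmonic, 1 atm), in the gas phase, at ωB97M-V/def2-TZVP//B3LYP-D3(BJ)/def2-SVP. Does the step pay for itself overall? The two sides differ by a reaction energy of -14.9 kcal/mol in free energy (harmonic, 1 atm) between the separate, relaxed molecules of the two sides at ωB97M-V/def2-TZVP//B3LYP-D3(BJ)/def2-SVP in the gas phase. Of the two ways the frontier orbitals of the partners can pair, which has the narrower gap? The gap from the HOMO of partner B to the LUMO of partner A at B3LYP-D3(BJ)/def2-SVP, 6.6 eV, is larger than the gap from the HOMO of partner A to the LUMO of partner B at B3LYP-D3(BJ)/def2-SVP, 3.7 eV. How high, then, is the pass between the two sides? For the step itself, the calculation arrives at a barrier of 37.7 kcal/mol in free energy (harmonic, 1 atm) above the separated molecules at ωB97M-V/def2-TZVP//B3LYP-D3(BJ)/def2-SVP in the gas phase. The blind forecast of 33.0 kcal/mol for the barrier in free energy (harmonic, 1 atm) above the separated molecules at ωB97M-V/def2-TZVP//B3LYP-D3(BJ)/def2-SVP in the gas phase lies 4.7 kcal/mol under the calculated value.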